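How high is the barrier when the isopropyl radical meets the substrate, and where does the step come out in energy? Here is the reaction as drawn: `COC(=O)[C:1]([C@@H]1CC[C@@]2(C)C(=O)C=C[C@@](C)(O)[C@@H]2[C@H]1O)=[CH2:8].C[CH:9]C>>COC(=O)[C:1]([C@@H]1CC[C@@]2(C)C(=O)C=C[C@@](C)(O)[C@@H]2[C@H]1O)[CH2:8][CH:9](C)C`. Read the labels with care. C9 is the radical carbon of the isopropyl radical. C8 is the methylene carbon of the alkene in the substrate, and C1, its alkene partner, carries the ester group and a ring carbon. That ring carbon belongs to one of two fused six-membered rings, and its neighbour in the ring bears a hydroxyl group. The other ring holds a ketone and a second carbon-carbon double bond, which the step as drawn leaves untouched.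

What has to change? One bond forms, C8-C9, and none breaks. C8-C1 drops to a single bond, and C1 is the radical centre in the product. Read left to right, the step is an addition of a carbon radical to the methylene end of an alkene that bears a carbonyl group.

How far apart are C8 and C9 at the saddle point? The optimised structures give C8-C9 at 2.35 Å at the transition state and C8-C9 at 1.55 Å at the product end of the path. And the alkene bond? The three structures show C8-C1 at 1.33 Å at the reactant end of the path, C8-C1 at 1.35 Å at the transition state and C8-C1 at 1.49 Å at the product end of the path.

Now the energies: numbers mean electronic energy, gas phase, with barriers from the complex of the two partners, unless said otherwise. Geometries and energies come from OrbMol v2, a neural network potential. For this addition, the calculation finds a 1.8 kcal/mol barrier. And the step as a whole? It has a reaction energy that comes to -28.7 kcal/mol between the minima at the two ends of the path. Only one starting conformer was followed. The potential was fitted to reproduce ωB97M-V/def2-TZVPD.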